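`C[N:4]([C:9](CC#N)=[O:1])[SiH:6](C)C>>C/[N:4]=[C:9](\CC#N)[O:1][SiH:6](C)C`

`C[N:4]([CH:9]=[O:1])[SiH:6](C)C>>C/[N:4]=[CH:9]/[O:1][SiH:6](C)C`

The pair shown is made of two reactions of a single class: from left to right as drawn, a 1,3-shift of a silyl group from nitrogen to oxygen each time.

One thing differs between the two structures: the group on C9, a cyanomethyl group in the cyanomethyl member and a hydrogen atom in the hydrogen member. Each left-hand side is a silyl amide: the dimethylsilyl group, with its silicon Si6, is on the amide nitrogen N4, and C9 is the carbonyl carbon with O1 as its oxygen. Each right-hand side is a silyl imidate, an isomer of the left-hand side, with the dimethylsilyl group on O1 and with N4 as an imine nitrogen on C9. The bond changes are the same in both members. The right-hand side has Si6-O1, a new bond, and Si6-N4 is lost. N4-C9 rises to a double bond, and C9-O1 drops to a single bond. The changed group is attached to C9 on both sides, and C9 is itself an atom whose bonds change, the carbon shared by N4 and O1. In the cyanomethyl member a methylene carbon is the atom joined to C9, and the cyano group is attached to that methylene carbon, one atom removed from C9.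

Lower means further towards the negative; at 1.0 kcal/mol or less apart, two reaction energies are too close to call; the same structures, those optimised in the gas phase, are used in both media; neither the kind of energy nor the level changes: each number is an electronic reaction energy at B3LYP-D3(BJ)/def2-SVP; right-hand side less left-hand side, taken between the reactant and the product, each at its lowest located minimum: that is either member's reaction energy. In the gas phase, 5.9 kcal/mol is computed as the reaction energy of the cyanomethyl member, 4.7 kcal/mol as that of the hydrogen member: a difference of 1.2 kcal/mol, and the hydrogen member lies lower. In a conductor-like polarizable continuum model of toluene the reaction energy of the cyanomethyl member is 6.6 kcal/mol and that of the hydrogen member 5.8 kcal/mol, 0.8 kcal/mol from each other: no lower member is named. The difference, the hydrogen member's reaction energy less the cyanomethyl member's, is what a formal exchange would cost or give: the hydrogen member's reaction forwards together with the cyanomethyl member's backwards. The shifts from the gas phase to the conductor-like model of toluene are +0.7 kcal/mol (the cyanomethyl member) and +1.1 kcal/mol (the hydrogen member); the difference between the two changes by 0.4 kcal/mol, from -1.2 kcal/mol to -0.8 kcal/mol. From 160 reactions of this class 216 pairs were formed and counted: a pair's difference changes by a median of 0.2 kcal/mol, against 1.1 kcal/mol for a reaction energy alone, both as sizes; in eight pairs out of ten the change is 0.3 kcal/mol or less; of 95 pairs with a lower member in the gas phase, that member is still the lower in the conductor-like model of toluene in 88, the other one in none, and the call is too close in 7; this pair was itself counted. For a pair of the class that was not counted, carry the difference in the gas phase over unchanged; eight times out of ten the difference in the conductor-like model of toluene lies within 0.3 kcal/mol of that; of the 95 ranked pairs the ranking survives in 88; for a single reaction energy the median shift is 1.1 kcal/mol, two times the difference's 0.2 kcal/mol or more; the accuracy of the continuum model is not what these counts test. In this pair the difference changes by 0.4 kcal/mol, outside the rule's 0.3 kcal/mol; the ranking that can be given in the gas phase, with the hydrogen member lower, is too close to call in the conductor-like model of toluene.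

How often such an estimate holds was counted on some computed cases of the class; for further cases it may hold less often.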